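What happens at each atom when this nitrile sulfide meets this aldehyde?

Let us read the drawing: `[CH:3]#[N+:4][S-:6].CO[C@@H](C)[CH:2]=[O:7]>>CO[C@@H](C)[C@H:2]1[S:6][N:4]=[CH:3][O:7]1`. On the left, C3 carries one hydrogen and a triple bond to N4; N4 has a formal positive charge and is bonded to S6, which has a formal negative charge. In the aldehyde, C2 carries one hydrogen and a double bond to O7, and its neighbouring carbon bears a methoxy group and a methyl group. The step drawn here, read from left to right, is a 1,3-dipolar cycloaddition of a nitrile sulfide to a carbonyl group.

Two new bonds are drawn: C3-O7 forms, joining the nitrile carbon to the carbonyl oxygen, and S6-C2 forms, joining the sulfur to the carbonyl carbon. O7-C2 drops to a single bond. C3-N4 is drawn triple on the left and double on the right. N4 and S6 carry no formal charge in the product, `CO[C@@H](C)[C@@H:2]1[O:7][CH:3]=[N:4][S:6]1`, a five-membered ring. C2 is a stereocentre there, beside the one that carries the methoxy group.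

Barriers are heights above the separated molecules; the geometries are those optimised in the gas phase, and a solvent model enters by single-point energies on them; one level serves throughout, B3LYP-D3(BJ)/def2-SVP, and the energies are electronic. The barrier of this step is 2.3 kcal/mol in the gas phase, 4.1 kcal/mol in a conductor-like polarizable continuum model of toluene, a shift of +1.8 kcal/mol with the change of medium. Taking the 52 counted steps of the class together, the barrier shifts by a median of +1.9 kcal/mol, in eight of ten steps by +1.2 kcal/mol to +2.7 kcal/mol; this step belongs to those counted and lies within that span. For a further step that belongs to this class, add 1.9 kcal/mol to the value in the gas phase, and the result estimates that step's barrier in the conductor-like model of toluene; that estimate has a margin of 0.8 kcal/mol, the span's greatest distance from the median; the margin is on the shift alone, not on how true the continuum model is. Taking this step as the case, 2.3 kcal/mol plus 1.9 kcal/mol is 4.2 kcal/mol; the barrier computed in the conductor-like model of toluene is 4.1 kcal/mol, so that 0.1 kcal/mol lies between the two, inside the margin; with nothing added the gap would be 1.8 kcal/mol.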